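`COC(=O)[C:1]1=[C:10](c2ccccc2)[O:7][C:4](=[O:9])[C:3]1=[O:6]>>COC(=O)[C:1]([C:10](c1ccccc1)=[O:7])=[C:3]=[O:6].[C-:4]#[O+:9]`

`c1ccc([C:10]2=[C:1](C3CCC3)[C:3](=[O:6])[C:4](=[O:9])[O:7]2)cc1>>[O+:9]#[C-:4].c1ccc([C:10](=[O:7])[C:1](C2CCC2)=[C:3]=[O:6])cc1`

The two reactions drawn here belong to one class: read from left to right, each is a loss of carbon monoxide from a furan-2,3-dione to an alpha-oxoketene.

The single change between the two structures is the group on C1: an ester group, bonded through its carbonyl carbon, in the methoxycarbonyl member, and a cyclobutyl group, bonded through one of its ring carbons, in the cyclobutyl member. Everything else in the two drawings is the same.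

Each starting material is a ring of five atoms, four carbons and one oxygen, with two carbonyl groups on neighbouring ring carbons. Walking round the ring from the varied group, you meet C1, C10, O7, C4 and C3, and then you are back at C1. C1 and C10 share the ring double bond, and C10 carries a phenyl group. O7 is the ring oxygen, O9 is the carbonyl oxygen on C4, and O6 is the carbonyl oxygen on C3.

Two bonds break, O7-C4 and C4-C3, and no bond forms between atoms that were apart. The ring opens and C4 leaves with O9. O7-C10 rises to a double bond, C1-C10 drops to a single bond, C3-C1 rises to a double bond and C4-O9 rises to a triple bond.

The varied group stays on C1 throughout. C1 neither gains nor loses a bonded neighbour, and it stands directly next to C3, which loses C4-C3.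

The products are carbon monoxide, made of C4 and O9, and an open-chain alpha-oxoketene. In that ketene, C10 is a ketone carbon bearing the phenyl group, and C1, C3 and O6 make up the ketene unit.

Electronic energy and the gas phase apply to every barrier here; which barrier is the lower is said only for gaps over 1.0 kcal/mol; the two barriers have the same kind of zero: the reactant at its lowest located minimum; no structure is optimised anew for either level: the geometries are those of B3LYP-D3(BJ)/def2-SVP.

At M06-2X/def2-TZVP the barrier is 29.2 kcal/mol for the methoxycarbonyl member and 33.5 kcal/mol for the cyclobutyl member, a gap of 4.3 kcal/mol with the methoxycarbonyl member as the lower.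

For the methoxycarbonyl member the barrier at ωB97M-V/def2-TZVP is 28.3 kcal/mol, for the cyclobutyl member it is 32.2 kcal/mol; the methoxycarbonyl member's is the lower by 3.9 kcal/mol.

The methoxycarbonyl member's barrier moves by -0.9 kcal/mol from M06-2X/def2-TZVP to ωB97M-V/def2-TZVP, the cyclobutyl member's by -1.3 kcal/mol: the gap (the cyclobutyl member's barrier less the methoxycarbonyl member's) goes from +4.3 kcal/mol to +3.9 kcal/mol and so moves by 0.4 kcal/mol.

Taking the counted pairs of the class together, 345 pairs of 238 reactions, a barrier's move has a median size of 1.2 kcal/mol, a gap's move one of 0.2 kcal/mol, and eight of ten gaps move by no more than 0.6 kcal/mol; 196 of the pairs have a gap that is called at M06-2X/def2-TZVP: at ωB97M-V/def2-TZVP the order is kept in 186 of these, turned round in none and too close to call in 10; this pair is one of those counted.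

If a further pair of this class is in question, carry the gap over from M06-2X/def2-TZVP to ωB97M-V/def2-TZVP unchanged and allow 0.6 kcal/mol, which covers eight cases of ten; a barrier by itself moves by 1.2 kcal/mol in the median, at least twice as far as a gap (0.2 kcal/mol); these numbers are on the change of level alone, not on how true either level is.

For this pair the gap's move is 0.4 kcal/mol: within the 0.6 kcal/mol that covers eight cases of ten; the pair's order holds: the methoxycarbonyl member has the lower barrier at M06-2X/def2-TZVP and at ωB97M-V/def2-TZVP.

How often such an estimate holds was counted on some computed cases of the class; for further cases it may hold less often.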